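`C[CH:2]1[C:7](=O)[NH:8][CH:6]1N`

The bonds that change are C6-C2, N8-C7, C2-C7 and C6-N8, and you can find all four in this reaction: `C[CH:2]1[C:7](=O)[NH:8][CH:6]1N>>[H]/[N:8]=[CH:6]/N.C[CH:2]=[C:7]=O`. The steps of one class all share one pattern of changing bonds between the same elements; in this step a carbon-carbon bond breaks, a carbon-nitrogen bond breaks, a carbon-carbon single bond becomes a double bond and a carbon-nitrogen single bond becomes a double bond; the members are steps that start from one molecule, taken from two public data sets and computed anew. For the class it counts which bonds change and which of them share an atom, nothing else in the molecule; no member has more than 9 non-hydrogen atoms.

What do you have in front of you? One molecule, a four-membered lactam, whose ring runs from C2 to C7, on to N8, on to C6 and back to C2. What does each ring atom carry? C2 bears a methyl group and one hydrogen. C7 is the carbonyl carbon of the amide, with its oxygen doubly bonded outside the ring. N8 is the amide nitrogen and bears one hydrogen. C6 is bonded to N8 and C2, and it also bears an amino group and one hydrogen.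

Which bonds are lost? Two ring bonds on opposite sides of the ring, C6-C2 and N8-C7, break in this step. At the saddle point, the four reacting atoms form a ring. And what becomes of the other two ring bonds? C2-C7 rises to a double bond, and you have methylketene, with the methyl group on C2. C6-N8 rises to a double bond, and you have formamidine, with the amino group on C6 and one hydrogen on N8.

One level throughout, B3LYP-D3(BJ)/def2-SVP, geometries and harmonic frequencies included; 298.15 K, an ideal gas at 1 atm; in this class one molecule passes through the saddle point; each barrier is taken from the minimum at the reactant end of the path. A Gibbs free energy of activation adds to the electronic barrier the changes in zero-point energy, thermal enthalpy and, times minus the temperature, entropy. -2.3 kcal/mol: that is the correction of this step, whose barrier is 48.1 kcal/mol in electronic energy and 45.8 kcal/mol in free energy. The class is counted over 77 steps: their median correction is -3.5 kcal/mol, and four in five of them fall between -4.7 kcal/mol and -2.2 kcal/mol; the step told here lies inside that range. Taking 3.5 kcal/mol off the electronic barrier of each of these steps gave the one in free energy to within 1.3 kcal/mol in at least four cases in five: the margin to keep. What the median correction gives here, 44.6 kcal/mol, misses the computed 45.8 kcal/mol by 1.2 kcal/mol: inside the margin.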